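Question: how does `CC[C@@H](C)OC` break up into `C/C=C/C`, `[H][H]` and `C=O` in one step, where on the path does each bond give way, and how high is the barrier?

Start from the structure as drawn, `C[CH2:7][C@@H:3](C)[O:4][CH3:1]`. The oxygen O4 links two carbons. One is C1, the carbon of a methyl group, which carries H1. The other is C3, a stereocentre that bears a methyl group and is joined to C7. C7 is a methylene carbon that carries H7 and a methyl group of its own. Going round from H1 through C1, O4, C3 and C7 to H7 gives six atoms, and these form the ring of the transition state. Three bonds break: C7-H7, C3-O4 and C1-H1. One bond forms, H7-H1, which becomes the hydrogen molecule. C7-C3 rises to a double bond in the alkene, and O4-C1 rises to a double bond in the carbonyl product.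

What would one expect from these structures alone? The forecaster reasoned that three bonds would have to be weakened at once while the gain from the two new double bonds would arrive only towards the end. It expected a costly step for that reason, though one that should cost less than a simple homolysis. The forecaster thought that the methyl groups on C3 and C7 would help somewhat by supporting the developing double bond. On the sequence, the forecaster argued that the light hydrogen atoms would move first, so that C1-H1 should change before C3-O4. It pictured a saddle point that would look like the products in its hydrogen part. From this it expected a late transition state and a path in two stages, hydrogen transfer and then the fragmentation of the heavy atoms.

Now the path itself, from the reactant end onward. Two conventions are needed: by bond order is meant the Wiberg bond order in the IAO basis, by charge the IAO charge, and barriers are counted from the minimum at the reactant end of the path; unless something else is named they are given in electronic energy, in the gas phase, at B3LYP-D3(BJ)/def2-SVP. The place to look at the start of the stretch is the ring, with its two hydrogens and the carbon-oxygen bond: 1% into the stretch of the path in which the bonds change, the electronic energy at B3LYP-D3(BJ)/def2-SVP in the gas phase stands at 27.3 kcal/mol above the minimum at the reactant end of the path; H7-H1 is 1.64 Å long (bond order 0.02), C7-H7 is 1.10 Å long (0.92), C3-O4 is 1.74 Å long (0.81), C1-H1 is 1.11 Å long (0.93).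

Next to ask is how the two bonds from carbon to hydrogen relate to each other. In the calculation, along the path C7-H7 and C1-H1 change together. The relation of the methyl hydrogen to the ether bond: the blind forecast that C1-H1 would change before C3-O4 along the path has the numbers leaning against it: at the start of the stretch they put C3-O4 ahead, though not by enough on every measure for a firm call. As for the form of the path, the forecast that the path would run in two stages does not hold: the path has a single stage.

Where does the top lie? The transition state lies at 59% of the stretch of the path in which the bonds change. The blind forecast that the transition state would be late holds: judged by how far the bond changes have come, the transition state is late.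

How high is that top? The path's own level yields a barrier in electronic energy above the minimum at the reactant end of the path at B3LYP-D3(BJ)/def2-SVP in the gas phase that comes to 71.5 kcal/mol. A single-point energy on the same geometry gives a barrier in electronic energy above the minimum at the reactant end of the path at ωB97M-V/def2-TZVP//B3LYP-D3(BJ)/def2-SVP in the gas phase that comes to 79.3 kcal/mol. On the height, the blind forecast of 68.0 kcal/mol for the barrier in electronic energy above the minimum at the reactant end of the path at B3LYP-D3(BJ)/def2-SVP in the gas phase lies 3.5 kcal/mol under the calculated value.

What remains is the product end, where the thing to inspect is the hydrogen molecule and its distance from the two carbons it has left, along with the gap between C3 and O4: 96% into the stretch of the path in which the bonds change, the electronic energy at B3LYP-D3(BJ)/def2-SVP in the gas phase stands at 57.7 kcal/mol above the minimum at the reactant end of the path; H7-H1 is 0.77 Å long (bond order 0.90), C7-H7 is 1.95 Å long (0.06), C3-O4 is 2.37 Å long (0.04), C1-H1 is 2.16 Å long (0.04).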